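Let us stand at the reactant end of the path, with the ether on the board. The step as drawn is `CCOC(=O)[c:12]1[cH:10][cH:5][cH:3][c:13]([O:11][CH2:6][CH:4]=[CH2:7])[cH:8]1>>CCOC(=O)[C:12]1=[CH:10][CH:5]=[CH:3][C:13](=[O:11])[C@@H:8]1[CH2:7][CH:4]=[CH2:6]`.

We read the left side. It has a benzene ring of six carbons, and two of them carry groups: C12 bears the ethyl ester group and C13 bears O11. C8 is the ring carbon between those two, with one hydrogen on it. O11 ties the ring to an allyl chain, which runs from the oxygen through C6 and C4 to C7, a methylene end. C4-C7 is the double bond of that chain.

Now the right side. The ring still has its six carbons, and the ester group still stands on C12, but this is a ring ketone now: C13-O11 rises to a double bond. C8 is a saturated ring carbon that holds its hydrogen and the allyl chain, attached through C7. In the chain, C4-C7 drops to a single bond and C6-C4 rises to a double bond. In the ring, C3-C5 and C10-C12 are drawn as double bonds, with C5-C10, C13-C3, C8-C13 and C12-C8 as single bonds. Reading the two sides against each other, one bond forms, C8-C7, and one breaks, O11-C6.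

The step drawn here, read from left to right, is a Claisen-type [3,3]-sigmatropic rearrangement of an allyl vinyl or allyl aryl ether, sulfide or amine.

The atoms to watch are C8, C7, O11 and C6. By bond order is meant the Wiberg bond order in the IAO basis, by charge the IAO charge. For the energies, unless something else is named, an energy here is an electronic energy at B3LYP-D3(BJ)/def2-SVP in the gas phase, and a barrier is counted from the minimum at the reactant end of the path.

We put our finger on C8-C7 and O11-C6. 27% into the stretch of the path in which the bonds change, the electronic energy at B3LYP-D3(BJ)/def2-SVP in the gas phase stands at 24.1 kcal/mol above the minimum at the reactant end of the path; C8-C7 is 2.44 Å long (bond order 0.12), O11-C6 is 1.77 Å long (0.67).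

Where does the transition state lie on this stretch? The transition state comes at 55% of the stretch of the path in which the bonds change. At the saddle point the six atoms of the ring in which the bonds form and break lie roughly as in the chair form of cyclohexane.

How high is that saddle point? The calculation gives a barrier of 32.1 kcal/mol in electronic energy above the minimum at the reactant end of the path at B3LYP-D3(BJ)/def2-SVP in the gas phase. Beside it stands a barrier of 38.2 kcal/mol in electronic energy above the minimum at the reactant end of the path at ωB97M-V/def2-TZVP//B3LYP-D3(BJ)/def2-SVP in the gas phase.

How far have the bonds come at the saddle point? Judged by how far the bond changes have come at the transition state, 54% on average (under 40% early, over 60% late), the transition state is central; the per cent of the stretch says where it lies on the way, which is another measure. Along the path the bonds change in one stage.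

Do C8-C7 and O11-C6 change together, or one after the other? Along the path C8-C7 lags behind O11-C6. On the stretch itself, O11-C6 is half changed at 41% of the stretch of the path in which the bonds change, and C8-C7 is half changed at 62% of that stretch.

We go past the saddle point and return to C8-C7 and O11-C6. 97% into the stretch of the path in which the bonds change, the electronic energy at B3LYP-D3(BJ)/def2-SVP in the gas phase stands at 18.2 kcal/mol above the minimum at the reactant end of the path; C8-C7 is 1.66 Å long (bond order 0.86), O11-C6 is 2.47 Å long (0.05).

The point at 97% of that stretch is not the path's end: its energy stands 7.3 kcal/mol above the minimum at the product end of the path. The step carries a 10.9 kcal/mol reaction energy in electronic energy between the minima at the two ends of the path at B3LYP-D3(BJ)/def2-SVP in the gas phase.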